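Which of the two new bonds on our board comes first? Let us write the step out: `C/[N+:5]([CH2-:1])=[CH:10]/[C:2](C)=[O:3].C/[CH:8]=[CH:7]\CC#N>>C[N:5]1[CH2:1][C@H:8](C)[C@H:7](CC#N)[C@H:10]1[C:2](C)=[O:3]`. The step drawn here, read from left to right, is a 1,3-dipolar cycloaddition of an azomethine ylide to an alkene. Partner A is `[CH2-:1]/[N+:5](C)=[CH:10]\[C:2](C)=[O:3]`, which bears C1, C2, O3, N5 and C10, and partner B is `C/[CH:8]=[CH:7]\CC#N`, which bears C7 and C8.

Now we read the drawing slowly. C1, the methylene end of partner A, has to meet C8, which carries a methyl group. C10, which carries the carbonyl group, has to meet C7, which carries the cyanomethyl group. Two bonds form, C1-C8 and C10-C7, and C7-C8 and N5-C10 each drop to a single bond. The product carries a five-membered ring with one nitrogen in it. The two ends of partner A bear different groups, and so do the two alkene carbons of partner B. Do both new bonds form in one stage, or does the path pass through an intermediate?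

We go to the saddle point. The optimised structure, endo in shape and with the C2-O3 carbonyl group s-cis to the N5-C10 bond, has C10-C7 at 2.54 Å and C1-C8 at 2.14 Å at the transition state. At the other end of the path we find C10-C7 measuring 1.54 Å at the product end of the path and C1-C8 measuring 1.55 Å.

How far has each bond come? The bond orders are of Wiberg's kind, in the IAO basis and the charges are IAO charges, at B3LYP-D3(BJ)/def2-SVP. We read a C1-C8 bond order of 0.41 at the transition state and a C10-C7 bond order of 0.23. C1-C8 has made 42% of its change in bond order, and C10-C7 has made 24% of its change in bond order. Along the path C10-C7 lags behind C1-C8. Along the path the bonds change in one stage. Where on the path are we, then? The two forming bonds have made 33% of their change in bond order on average at the transition state, and the saddle point is early.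

How high is the climb to this point? Here the level is M06-2X/def2-TZVP//B3LYP-D3(BJ)/def2-SVP in the gas phase, energies are told in electronic energy with zero-point energy and a barrier is measured from the complex of the two partners, save where something else is named. The calculation gives a 14.8 kcal/mol barrier in electronic energy with zero-point energy above the complex of the two partners at M06-2X/def2-TZVP//B3LYP-D3(BJ)/def2-SVP in the gas phase.

What does it cost to bend each partner into shape? The electronic distortion energy of partner A at B3LYP-D3(BJ)/def2-SVP in the gas phase, 11.9 kcal/mol, and that of partner B, 11.7 kcal/mol, are about the same. Set against that stands an electronic interaction energy of -23.3 kcal/mol between the two distorted partners at the transition state at B3LYP-D3(BJ)/def2-SVP in the gas phase.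

Where does the step end? In the calculation, the path closes with a -38.3 kcal/mol reaction energy in electronic energy with zero-point energy between the minima at the two ends of the path at M06-2X/def2-TZVP//B3LYP-D3(BJ)/def2-SVP in the gas phase.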